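I start with what both reactions share. Each begins from a ring of five atoms, `[O:4]=[C:5]1[O:6][C:8](C2OCCO2)=[C:3](Cl)[C:10]1=[O:1]` in one case and `[O:4]=[C:5]1[O:6][C:8](c2ccc(F)cc2)=[C:3](Cl)[C:10]1=[O:1]` in the other. Two carbonyl carbons, C5 and C10, stand side by side in that ring. The ring oxygen O6 links C5 to C8, and C3 carries the chlorine. The step is the same in both: O6-C5 breaks and C5-C10 breaks. C5 leaves with O4 as carbon monoxide. The ring opens to a chain. C3-C8 drops to a single bond, O6-C8 rises to a double bond, C10-C3 rises to a double bond, and O4-C5 rises to a triple bond. I write it out once, for one member: `Cl[C:3]1=[C:8](C2OCCO2)[O:6][C:5](=[O:4])[C:10]1=[O:1]>>[O+:4]#[C-:5].Cl[C:3]([C:8](C1OCCO1)=[O:6])=[C:10]=[O:1]`.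

Now the one change. It is the group on C8: a dioxolanyl group in one reaction, a fluorophenyl group in the other. C8 is itself a reacting atom, with both of its ring bonds changing order. The group touches neither breaking bond directly. O6-C5 stands one atom away from C8, through O6. C5-C10 is further off.

So I have questions. How high is each barrier? What happens at O6-C5 and at C5-C10 in each transition state? Where does each step end?

I fix the terms. The level is ωB97M-V/def2-TZVP//B3LYP-D3(BJ)/def2-SVP in the gas phase and the energies are given in electronic energy, unless something else is named; a barrier is counted from the reactant at its lowest located minimum. Now the barrier. From the 4-fluorophenyl member to the 1,3-dioxolan-2-yl member the barrier in electronic energy above the reactant at its lowest located minimum at ωB97M-V/def2-TZVP//B3LYP-D3(BJ)/def2-SVP in the gas phase goes down by 2.6 kcal/mol, from 33.0 kcal/mol to 30.4 kcal/mol.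

Next, the saddle points, one member at a time. Bond orders are Wiberg bond orders in the IAO basis and charges are IAO charges, at B3LYP-D3(BJ)/def2-SVP. I go to the bond beside O6 and C8 and set C5-C10 against it. At the transition state of the 1,3-dioxolan-2-yl member, O6-C5 is further along than C5-C10. Now the other ring. At the transition state of the 4-fluorophenyl member, C5-C10 is less advanced than O6-C5.

How far along the path does each saddle point sit? The transition state is late in both members.

I check the rest: the progress of the two breaking bonds, the charges on the three atoms that lose bonds or sit beside them, and how evenly the bonds change. The two members are about the same in the mean share of their change in bond order that the two breaking bonds have made, the charge on O6, the charge on C5, the charge on C10 and the synchronicity, all at the transition state.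

Where does each step end? Both finish as carbon monoxide plus an open chain, `O=C=C(Cl)C(=O)C1OCCO1` in one case and `O=C=C(Cl)C(=O)c1ccc(F)cc1` in the other. The reaction energy in electronic energy between the separate, relaxed molecules of the two sides at ωB97M-V/def2-TZVP//B3LYP-D3(BJ)/def2-SVP in the gas phase for the 1,3-dioxolan-2-yl member, 14.4 kcal/mol, is lower than that for the 4-fluorophenyl member, 20.5 kcal/mol.

One more look at the two barriers, now from the method that built the geometries. The barrier in electronic energy above the reactant at its lowest located minimum at B3LYP-D3(BJ)/def2-SVP in the gas phase for the 4-fluorophenyl member, 35.4 kcal/mol, is higher than that for the 1,3-dioxolan-2-yl member, 30.1 kcal/mol.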